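The bonds to be made and broken are named by atom label in the reaction as drawn: `Cl[C:6]#[N+:2][O-:9].C1C[C:8](=[O:3])C1>>Cl[C:6]1=[N:2][O:9][C:8]2(CCC2)[O:3]1`. As drawn, from left to right, this step is a 1,3-dipolar cycloaddition of a nitrile oxide to a carbonyl group. C6-O3 and O9-C8 are the two new bonds. C6-N2 drops from a triple to a double bond, and O3-C8 drops to a single bond. The molecule on the left, `[O-:9][N+:2]#[C:6]Cl`, is chloronitrile oxide, a chain of C6, N2 and O9 with chlorine on C6; N2 bears the formal positive charge and O9 the formal negative charge. Its partner, `[O:3]=[C:8]1CCC1`, is cyclobutanone: O3 is the carbonyl oxygen, and the carbonyl carbon C8 is a member of a four-membered ring, joined there to two methylene groups. In the product, `Cl[C:6]1=[N:2][O:9][C:8]2(CCC2)[O:3]1`, a five-membered ring joins C6, N2, O9, C8 and O3 and carries no formal charge. C8 bears both ring oxygens, O3 and O9, and is the one atom shared with the four-membered ring. Each reaction energy is taken between the separate, relaxed molecules of the two sides; the comparison is of electronic energies in the gas phase; both levels are run on one set of geometries, from B3LYP-D3(BJ)/def2-SVP. At M06-2X/def2-TZVP this step's reaction energy is -44.1 kcal/mol; at ωB97M-V/def2-TZVP it is -46.7 kcal/mol: a shift of -2.6 kcal/mol. In this class, with 73 steps counted, the median shift is -2.1 kcal/mol and eight of ten fall between -2.7 kcal/mol and -1.2 kcal/mol; this step is among those counted and lies inside that span. With a further step of this class in hand, the estimate of the reaction energy at ωB97M-V/def2-TZVP is the value at M06-2X/def2-TZVP less 2.1 kcal/mol, give or take 0.9 kcal/mol, as far as that span reaches from the median; the margin tells how well the one level can stand in for the other in this class, not how accurate either is. This step by the rule: -44.1 kcal/mol less 2.1 kcal/mol comes to -46.2 kcal/mol, where ωB97M-V/def2-TZVP gives -46.7 kcal/mol, 0.5 kcal/mol away, inside the margin.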